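Bonds to make and break, read off `CCC[C:6](CCC)=[O+:3][O-:5].C[OH:4]>>CCC[C:6](CCC)([O:3][OH:5])[O:4]C`: C6-O4 and O5-H4 form, O4-H4 breaks. As drawn, from left to right, this step is an addition of the O-H bond of a single water or alcohol molecule across a carbonyl oxide, computed in the gas phase.

Left side, two molecules. The carbonyl oxide has two unbranched propyl chains on C6, each joined through its end carbon. C6 is drawn with a double bond to O3, which carries the formal plus charge, and the terminal O5 on O3 carries the formal minus charge. The partner is methanol, with a methyl group on O4 and H4 as its hydroxyl hydrogen.

Right side, a single neutral molecule, `CCC[C:6](CCC)([O:4]C)[O:3][OH:5]`. H4 passes from O4 to O5, so O5 is now the terminal oxygen of a hydroperoxy group, and O3 links that group to C6. C6-O3 drops to a single bond. C6 had three neighbours on the left and has four on the right: the two propyl chains, O3 and O4. O4 keeps the methyl carbon of the methanol, so a methoxy group now stands on C6, next to the hydroperoxy group on the same carbon. Every atom of both reactants appears in this one product.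

The comparison is of electronic energies in the gas phase; a reaction energy is the difference between the separate, relaxed molecules of the two sides; both levels are run on one set of geometries, from B3LYP-D3(BJ)/def2-SVP. This step's reaction energy is -44.9 kcal/mol at M06-2X/def2-TZVP and -43.2 kcal/mol at ωB97M-V/def2-TZVP: the reaction energy shifts by +1.7 kcal/mol. Within the class, over 95 counted steps, the shift has a median of +1.6 kcal/mol, eight of ten from +0.5 kcal/mol to +2.2 kcal/mol; among those counted, this step lies inside that span. For a further step of this class, the class's rule gives its reaction energy at ωB97M-V/def2-TZVP as the one at M06-2X/def2-TZVP plus 1.6 kcal/mol; the margin is 1.1 kcal/mol (how far the span above reaches from its median); that margin is on the change of level alone. Applied to this step, the rule turns -44.9 kcal/mol into -43.3 kcal/mol (plus 1.6 kcal/mol), against -43.2 kcal/mol at ωB97M-V/def2-TZVP; the difference, 0.1 kcal/mol, is inside the margin.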